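I begin at the reactant end of the path, with the structures as drawn. The step is `Clc1ccc([N:2]=[N+:8]=[N-:5])cc1.CO[C:9]#[C:3]C>>CO[c:9]1[n:2](-c2ccc(Cl)cc2)[n:8][n:5][c:3]1C`. I take the azide, `Clc1ccc([N:2]=[N+:8]=[N-:5])cc1`. Its chain runs N2, N8, N5. N2 is bonded to the chlorophenyl ring. N8 carries the formal plus charge and N5 the formal minus charge. N2-N8 and N8-N5 are both drawn as double bonds. Now the alkyne, `CO[C:9]#[C:3]C`. C9 bears the methoxy group. C3 bears the methyl group. C9-C3 is drawn as a triple bond.

The step drawn here, read from left to right, is a 1,3-dipolar cycloaddition of an azide to an alkyne.

I commit to what the drawing demands. Two bonds must form: N2-C9 and N5-C3. N2 keeps its chlorophenyl ring, C9 keeps its methoxy group, C3 keeps its methyl group. The product holds a ring of five atoms. N2, N8, N5, C3 and C9 are its members. That settles the bookkeeping of the drawing. The path itself is still open.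

I fix my terms now. Unless something else is named, barriers are counted from the complex of the two partners and given in electronic energy, in the gas phase, at B3LYP-D3(BJ)/def2-SVP. Also, by bond order is meant the Wiberg bond order in the IAO basis, by charge the IAO charge.

I follow the path from the reactant end. Where does the transition state lie? The transition state lies at 28% of the stretch of the path in which the bonds change. I look at N2-C9 and N5-C3 at that spot. 28% into the stretch of the path in which the bonds change, the electronic energy at B3LYP-D3(BJ)/def2-SVP in the gas phase stands at 21.0 kcal/mol above the complex of the two partners; N2-C9 is 2.20 Å long (bond order 0.24), N5-C3 is 2.21 Å long (0.27).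

How high is the barrier? The calculation gives a 21.0 kcal/mol barrier at B3LYP-D3(BJ)/def2-SVP in the gas phase, in electronic energy, above the complex of the two partners. Beside it stands a 25.1 kcal/mol barrier at ωB97M-V/def2-TZVP//B3LYP-D3(BJ)/def2-SVP in the gas phase, in electronic energy, above the complex of the two partners.

Is this transition state early or late? Early or late is judged here by the bond orders: on average the two forming bonds have come 20% of their way at the transition state (early under 40%, late over 60%), which makes it early; the place on the way, in per cent of the stretch, is a second measure. The path runs in one stage.

I move on along the path to N2-C9 and N5-C3 again. C9 and C3 are the two carbons of the drawn triple bond. N2 and N5 are the two ends of the azide chain. Those four atoms carry the new bonds, and I read both lengths and both bond orders. 76% into the stretch of the path in which the bonds change, the electronic energy at B3LYP-D3(BJ)/def2-SVP in the gas phase stands at 20.8 kcal/mol below the complex of the two partners; N2-C9 is 1.73 Å long (bond order 0.86), N5-C3 is 1.55 Å long (1.03). The path goes on beyond the point at 76% of that stretch: the energy there is still 46.3 kcal/mol above the minimum at the product end of the path. The step has a reaction energy of -67.1 kcal/mol at B3LYP-D3(BJ)/def2-SVP in the gas phase, in electronic energy, between the minima at the two ends of the path.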